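`Clc1[c:8]c(N(C[CH:6]=[CH2:5])C(c2cnc(C)nc2)=O)c(C)c(c1)CN1C[C@@H](N(CC1)C(=O)C1CCCC1)C`

The bonds in play are C5-C8 and C5-C6, and the step on the board carries their labels: `Clc1[c:8]c(N(C[CH:6]=[CH2:5])C(c2cnc(C)nc2)=O)c(C)c(c1)CN1C[C@@H](N(CC1)C(=O)C1CCCC1)C>>C1N(C(=O)C2CCCC2)[C@H](CN(Cc2cc([c:8]3c(c2C)N(C(=O)c2cnc(C)nc2)C[CH:6][CH2:5]3)Cl)C1)C`. In the drawing, C5-C8 forms and no bond is lost. C5-C6 drops to a single bond. The step is a closure of a six-membered ring by an aryl radical onto an allyl group.

What sits on the reacting atoms? C8 is the ring carbon that carries the unpaired electron in the reactant, flanked by the carbon bearing chlorine and the carbon bearing the amide nitrogen. C5 is the terminal methylene carbon of the allyl group. C6 is its neighbour, joined through a methylene group to that same nitrogen. In the product the unpaired electron stands on C6, and C5, C6 and C8 all belong to the new ring.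

Now our questions. At the transition state, how close are C5 and C8? And how does C5-C6 there compare with the double bond of the reactant and the single bond of the product?

The calculation's geometries go up in three columns. We write up C5-C6 at 1.32 Å at the path's reactant end. Beside it go C5-C8 at 2.38 Å at the saddle point and C5-C6 at 1.34 Å in the transition state. The third column holds C5-C8 at 1.51 Å at the product end of the path and C5-C6 at 1.49 Å at the product end of the path.

How high is the climb, and where does the step finish? We fix one convention for the energies: gas-phase electronic energy is meant, measured from the path's first minimum. The neural network potential OrbMol v2 produced both energies and geometries. For the climb the computation shows a 2.6 kcal/mol barrier. The step as a whole comes to a reaction energy of -41.7 kcal/mol, between the minima at either end. The path started from a single starting conformer. The potential was built to copy ωB97M-V/def2-TZVPD.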